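Here is what the forecaster could see, and you can see it too: the structures of this one step, the bonds that change, and what was being asked. What could it not see? Any number from the calculation. The step, as drawn: `CCOC(=O)c1sc([S@:6]([CH2:4][CH:1]=[CH2:9])=[O:3])c2c1CCC[C@@H]2O>>c1(C(OCC)=O)c2CCC[C@H](O)c2c([S:6][O:3][CH2:9][CH:1]=[CH2:4])s1`.

The drawing shows a [2,3]-sigmatropic shift of an allyl sulfoxide.

Read the left side with me. S6 sits on a thiophene ring and carries O3 and the allyl chain through C4, with a double bond between C1 and C9. The same ring also holds an ester group, and the saturated ring fused to it holds a hydroxyl group. On the right, S6 is bonded to O3, O3 to C9, and the double bond lies between C1 and C4. So C9-O3 forms and C4-S6 breaks, C1-C4 turns into a double bond, and C9-C1 and S6-O3 each drop to a single bond.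

What about the barrier? From the structures one would expect the product to lie above the reactant. That should put the transition state late and close to the product in energy. The forecaster reasoned that the carbon-sulfur bond was weak, and it thought the allyl fragment would ease the developing charge and radical character. Those two points should keep the barrier in check.

And the lengths? The forecaster pictured a transition state dominated by the breaking of the long bond to sulfur. It expected C4-S6 to stretch a good deal, and it expected cleavage to run somewhat in front of formation. C9-O3 should stay clearly longer there than in the product.

Now for the calculation.

The source of energies and structures is a neural network potential, OrbMol v2.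

The measure is gas-phase electronic energy, from the reactant-side minimum.

Compare the two sides: the step carries a 0.3 kcal/mol reaction energy, between the path's two minima. And the saddle point? The climb to it comes out as a 24.1 kcal/mol barrier, and the blind guess of 20.0 kcal/mol for the barrier lay 4.1 kcal/mol too low. At this level, the transition state lies further above the product in energy than the forecast suggested. The path was traced from one starting conformer.

Next, the bonds. GFN2-xTB yielded the Wiberg bond orders. How far have they changed in the transition state? Here you find C9-O3 with a bond order of 0.34 in the transition state beside C4-S6 with a bond order of 0.36. Next to them stand S6-O3 with a bond order of 1.56, C1-C4 with a bond order of 1.50 and C9-C1 with a bond order of 1.44.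

Now the lengths, bond by bond. Take the breaking bond, which shows C4-S6 measuring 1.83 Å in the path's first minimum. The calculation then has C4-S6 of length 2.40 Å in the transition structure, and the forecast of 2.40 Å for C4-S6 turned out right to the printed digit.

On the forming side, the yardstick is C9-O3 measuring 1.44 Å at the path's end. Set beside that is C9-O3 measuring 1.99 Å at the saddle, and the forecast of 2.10 Å for C9-O3 was 0.11 Å too long. The potential approximates ωB97M-V in def2-TZVPD. The energy of the saddle point was lowered by three tenths of a kcal/mol, to match DFT on related steps. Not drawn is a hydrogen bond at the start and at the saddle point, from a hydroxyl hydrogen to O3.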